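Start where nothing has yet happened, and ask only what the drawings allow. One partner is `Br[C:8]#[N+:9][O-:7]`: a bromine on C8, a triple bond drawn from C8 to N9, and N9 carrying a positive formal charge next to the negative O7. The other is `C[N:1](C)/[CH:5]=[CH:6]/C=O`: a dimethylamino nitrogen, N1, on C5, a double bond drawn from C5 to C6, and an aldehyde group on C6. The product is `C[N:1](C)[C@@H:5]1[C:8](Br)=[N:9][O:7][C@H:6]1C=O`, a five-membered ring holding C5, C8, N9, O7 and C6.

What has to change to get there? Two bonds form: C8-C5 is a new bond, and O7-C6 is a new bond. In the drawings, C5-C6 drops to a single bond. The triple bond drawn between C8 and N9 is a double bond in the product. N1 stays outside the ring, attached to C5 on both sides of the arrow.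

That much is bookkeeping. A sceptic wants to know what the drawings leave open. How high does the energy stand along the way, and counted from what? Where on the path does the transition state lie? How long are the two forming bonds at a given point, and what bond order does each have there? Does the path run through one stage or several?

Conventions come ahead of any number. For the energies: unless something else is named, an energy here is an electronic energy at B3LYP-D3(BJ)/def2-SVP in the gas phase, and a barrier is counted from the complex of the two partners. For the measure of bonding: the bond orders are of Wiberg's kind, in the IAO basis.

Now walk from the reactant end. The thing to watch is the pair of gaps, carbon to carbon at C8-C5 and oxygen to carbon at O7-C6, and the energy that goes with them. At a point on the way to the top, 25% into the stretch of the path in which the bonds change, the electronic energy at B3LYP-D3(BJ)/def2-SVP in the gas phase stands at 18.7 kcal/mol above the complex of the two partners; C8-C5 is 2.28 Å long (bond order 0.22), O7-C6 is 2.37 Å long (0.15).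

Where is the top itself? According to the calculation, the transition state lies at 36% of the stretch of the path in which the bonds change. How does that position rate against the bond changes as a whole? Here, judged by how far the bond changes have come, the transition state is early.

How high is it? The path's own saddle point has a barrier in electronic energy above the complex of the two partners at B3LYP-D3(BJ)/def2-SVP in the gas phase that comes to 19.7 kcal/mol. A single model deserves a second opinion, and on the same geometry a single-point energy yields a barrier in electronic energy above the complex of the two partners at ωB97M-V/def2-TZVP//B3LYP-D3(BJ)/def2-SVP in the gas phase that comes to 23.1 kcal/mol.

Is there any resting place between the saddle point and the ring? On this the computed profile is plain: the path has a single stage.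

What about the pace of each new bond? Each has its own marker. For the carbon-carbon contact, C8-C5 reaches half of its change at 47% of the stretch of the path in which the bonds change. For the oxygen-carbon contact, O7-C6 reaches half of its change at 56% of that stretch.

What remains is the product end. The questions there are the same as at the start: how long the two ring-closing contacts are, what bond orders they carry, and where the energy stands against the starting complex. Close to the end of the stretch, 97% into the stretch of the path in which the bonds change, the electronic energy at B3LYP-D3(BJ)/def2-SVP in the gas phase stands at 13.5 kcal/mol below the complex of the two partners; C8-C5 is 1.59 Å long (bond order 0.91), O7-C6 is 1.58 Å long (0.84).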